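The ring of atoms in which the bonds change can be read from the reaction as drawn: `c1ccc([N+:5](=[CH2:3])[O-:8])cc1.CS(=O)(=O)[C:1]#[N:2]>>CS(=O)(=O)[C:1]1=[N:2][CH2:3][N:5](c2ccccc2)[O:8]1`. At the saddle point the reacting atoms form a ring of five atoms: C3, N5 and O8 from one partner, C1 and N2 from the other. The partners are the nitrone `C=[N+]([O-])c1ccccc1` and the nitrile `CS(=O)(=O)C#N`, and the product is `CS(=O)(=O)C1=NCN(c2ccccc2)O1`. As drawn, from left to right, this step is a 1,3-dipolar cycloaddition of a nitrone to a nitrile.

In the nitrone, C3 is a methylene end, doubly bonded to N5, and N5 is bonded in turn to O8. The drawing places a formal positive charge on N5 and a formal negative charge on O8. In the nitrile, C1 is triply bonded to N2. N2 is a terminal atom and carries no further group.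

Two bonds form, each between the partners. C3-N2 forms between the methylene carbon of the nitrone and the nitrogen of the nitrile. O8-C1 forms between the oxygen of the nitrone and the carbon of the nitrile. C3-N5 drops to a single bond, and N2-C1, a triple bond in the nitrile, is a double bond in the product. The formal charges on N5 and O8 are absent from the drawn product. Neither partner sheds an atom or a group: every atom of both stands in the product, where the ring atoms run C1, N2, C3, N5, O8 and back to C1.

This step bears two groups at its reacting atoms. A phenyl group sits on N5 and stays there from end to end. A methylsulfonyl group sits on C1, attached through its sulfur, and that sulfur also bears two oxygens and a methyl group. C3 carries two hydrogens and no other substituent in either structure. In the product, then, C1 holds the methylsulfonyl group, O8 and the double bond to N2, while C3 stands as a methylene between N2 and N5.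

The drawings fix the two ends of the path and nothing of the stretch between them. How far have the two new bonds come at the saddle point, and where does that place this step among its like?

At B3LYP-D3(BJ)/def2-SVP in the gas phase: electronic energies, counted from the complex of the two partners; a bond's progress is the share made of its change in Wiberg bond order between the path's two ends. 10.5 kcal/mol up to the saddle point, -20.8 kcal/mol from end to end of the path. The saddle point in numbers: C3-N2 2.12 Å (bond order 0.36) and O8-C1 1.80 Å (bond order 0.47). 39%: so far, on the mean, the two forming bonds have come at the saddle point; over 68 steps of the class, computed alike, the median is 40%, and the middle eight tenths run from 36% to 41%: this step lies inside that span. Of these steps the half with a reaction energy of -16.6 kcal/mol or under has its saddle points at a median of 39%, the other half at 41%: in this class the bonds have come less far at the saddle points of the more downhill steps; this step is of the more downhill half. Beside two other classes computed alike, from the most downhill on, each with its median reaction energy and the median of how far the bonds have come at its saddle points: 78 steps of the kind a Diels-Alder reaction with an alkyne as the dienophile: -54.9 kcal/mol, 29%; this step's own class, 68 steps: -16.6 kcal/mol, 40%; 509 steps of the kind a Cope rearrangement: -2.0 kcal/mol, 49%. Eight of ten or more of the steps of this step's class keep within 4 points of its median; allow for as much on a next step of the class; less far the more downhill that next step is.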